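`CC(C)(C)/[CH:4]=[CH:8]/[CH2:3][N:5]=[N+:2]=[N-:9]>>CC(C)(C)[C@@H:4]([CH:8]=[CH2:3])[N:9]=[N+:2]=[N-:5]`

`c1ccc(/[CH:4]=[CH:8]/[CH2:3][N:5]=[N+:2]=[N-:9])nc1>>c1ccc([C@@H:4]([N:9]=[N+:2]=[N-:5])[CH:8]=[CH2:3])nc1`

Read from left to right, both reactions drawn here are of one class: each is a [3,3]-sigmatropic shift of an allylic azide (Winstein rearrangement).

The single change between the two structures is the group on C4, an atom that gains a bond in the reaction: the tert-butyl member carries a tert-butyl group there, and the 2-pyridyl member carries a pyridine ring, attached through the ring carbon next to the ring nitrogen. The rest of the two reactants is identical. Each molecule is an allylic azide: a three-carbon chain in which C4 is double-bonded to C8 and C8 is joined to the methylene carbon C3, with the azide chain of N5, N2 and N9 attached to C3 through N5. In both reactions the N9-C4 bond forms, between the terminal azide nitrogen and the group-bearing carbon, and the N5-C3 bond breaks. Within the carbon chain, C3-C8 rises to a double bond and C8-C4 drops to a single bond. Each product is a secondary allylic azide: C4 bears one hydrogen, the group, the azide, now attached through N9 and ending in N5, and a vinyl unit of C8 and C3 with a terminal methylene.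

The numbers compared are barriers at B3LYP-D3(BJ)/def2-SVP in the gas phase; both kinds of energy rest on the geometries computed at B3LYP-D3(BJ)/def2-SVP, and the harmonic frequencies are computed there too; either member's barrier starts from the reactant at its lowest located minimum; no lower barrier is named where the two lie within 1.0 kcal/mol; a free energy here means 298.15 K and an ideal gas at 1 atm for every molecule. The barriers in electronic energy are 23.5 kcal/mol for the tert-butyl member and 25.4 kcal/mol for the 2-pyridyl member: the two lie 1.9 kcal/mol apart, and the tert-butyl member has the lower barrier. The tert-butyl member comes to a barrier of 24.1 kcal/mol in free energy, the 2-pyridyl member to one of 25.3 kcal/mol: the two lie 1.2 kcal/mol apart, and the tert-butyl member has the lower barrier. With the change of the kind of energy the tert-butyl member's barrier moves by +0.6 kcal/mol and the 2-pyridyl member's by -0.1 kcal/mol; the gap between the two, counted as the 2-pyridyl member's barrier less the tert-butyl member's, changes from +1.9 kcal/mol to +1.2 kcal/mol, by 0.7 kcal/mol. With 106 pairs of 82 reactions of this class counted, a single barrier moves by a median of 0.1 kcal/mol, the gap of a pair by a median of 0.3 kcal/mol, signs left aside; eight of ten gaps keep within 0.6 kcal/mol; the order that is called in electronic energy, in 92 pairs, stands in free energy in 87, is turned round in none and is too close to call in 5; this pair is one of those counted. For a further pair of this class, the gap in electronic energy carries over to free energy as it is, within 0.6 kcal/mol in eight cases of ten; a single barrier moves no further here than a gap: 0.1 kcal/mol in the median against 0.3 kcal/mol; the 0.6 kcal/mol comes from the spread of the gaps' moves and holds nothing of the error of the harmonic treatment. Worked on this pair: a move of 0.7 kcal/mol, beyond the 0.6 kcal/mol that eight of ten keep; and the order stands: the lower barrier is the tert-butyl member's in electronic energy and in free energy.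

How often such an estimate holds was counted on some computed cases of the class; for further cases it may hold less often.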